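Student: How far along its path does the saddle point of this step lie, and where does that place it among steps of its own kind?

Tutor: Let us begin with what the drawing offers: `[cH:6]1[cH:7][n:8][n:5][cH:3][n:1]1.CN(C)C(=O)[CH:9]=[CH2:2]>>CN(C)C(=O)[C@H:9]1[C@@H:3]2[N:5]=[N:8][C@@H:7]([CH:6]=[N:1]2)[CH2:2]1`. Take the reacting atoms one at a time. The ring molecule has six ring atoms, running C6, C7, N8, N5, C3, N1 and back to C6: three carbons and three nitrogens. C3 carries one hydrogen and stands between two nitrogens, N5 and N1. C7 carries one hydrogen and has N8 on one side and C6 on the other. C6 carries the third ring hydrogen and is bonded to N1. The nitrogens N1, N5 and N8 bear no hydrogen, and no group other than hydrogen sits on any ring carbon. In the alkene, C2 is a methylene end with two hydrogens. C9 carries one hydrogen and the dimethylamide group, attached through its carbonyl carbon, and that group therefore stands directly on a reacting atom.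

The step drawn here, read from left to right, is a Diels-Alder reaction of an azine with an alkene.

Now follow the bonds. C3 and C7 are linked through N5 and N8 on one side of the ring and through N1 and C6 on the other. The two alkene carbons join these two ring carbons: a new bond C7-C2 forms, linking the methylene end to C7, and a new bond C3-C9 forms, linking the amide-bearing carbon to C3. Two bonds form, and no bond breaks outright. The alkene bond C2-C9 drops to a single bond. In the ring, C7-N8, N5-C3, C6-C7 and C3-N1 each drop to a single bond. N8-N5 rises to a double bond, and C6-N1 rises to a double bond.

The product is therefore a bicyclic molecule with C3 and C7 as its bridgeheads, joined by three bridges of two atoms each: N5 and N8, N1 and C6, and C9 and C2. C3 now carries a hydrogen, N5, N1 and C9, while C7 carries a hydrogen, N8, C6 and C2. The dimethylamide group stays on C9, next to the bridgehead C3, and the methylene C2 stands next to the bridgehead C7. The drawn product bears stereo marks at C3, C7 and C9.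

At B3LYP-D3(BJ)/def2-SVP in the gas phase: electronic energies, counted from the complex of the two partners; a bond's progress is the share made of its change in Wiberg bond order between the path's two ends.

The barrier comes to 22.0 kcal/mol, the reaction energy to -7.1 kcal/mol.

At the saddle point C7-C2 measures 2.05 Å (bond order 0.45) and C3-C9 measures 2.20 Å (bond order 0.36).

On the mean the two forming bonds have come 43% of their way at the saddle point; the 210 steps of its class computed alike show a median of 42%, eight of ten between 39% and 44%: this step lies at the upper edge of that span, within a point of its end.

Cut in two at their median reaction energy, -7.0 kcal/mol, these steps part so: the more downhill half has its saddle points at a median of 41%, the other half at 43%: in this class the bonds have come less far at the saddle points of the more downhill steps; this step is of the more downhill half.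

Its class beside two others computed alike, in the order of their median reaction energies; each gives that median and the median of how far the bonds have come at the saddle points: 120 steps of the kind a 1,3-dipolar cycloaddition of an azomethine imine to an alkene: -37.5 kcal/mol, 31%; 90 steps of the kind a [3,3]-sigmatropic rearrangement of an allylic imidate to an amide (the Overman type): -19.1 kcal/mol, 45%; this step's own class, 210 steps: -7.0 kcal/mol, 42%.

In this step's class the bonds have come within 3 points of the class's median in eight of ten or more of the steps: so much to allow for on a next step of the class; less far the more downhill that next step is. For steps of this kind the more reliable ωB97M-V/def2-TZVP puts the reaction energy about 6 kcal/mol lower than B3LYP-D3(BJ)/def2-SVP does, which would make it about -13 kcal/mol for this step. At ωB97M-V/def2-TZVP the median reaction energy for this step's class would be about -13 kcal/mol in place of -7.0 kcal/mol.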